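How high is the barrier for `COC(=O)[C:6]1=[C:2](c2ccco2)[CH2:5][C:4](=O)[O:1][CH2:3]1>>COC(=O)[C:6]([C:2](c1ccco1)=[CH2:5])=[CH2:3].O=[C:4]=[O:1]`, and what does its transition state look like?

The forecaster reasoned that C4 and O1 would leave as carbon dioxide and that the four remaining ring carbons C5, C2, C6 and C3 would become a diene. Let us read the drawing the same way, atom by atom. The drawn ring has six members. Walking round it from the ring oxygen O1, we meet the carbonyl carbon C4, the methylene carbon C5, C2 with its furyl group, C6 with its ester group and the methylene carbon C3, which is joined back to O1. The one double bond of the ring lies between C2 and C6. Two bonds break, C5-C4 and C3-O1. C5-C2 and C6-C3 rise to double bonds, C2-C6 drops to a single bond and O1-C4 rises to a double bond. As drawn, from left to right, this step is a retro-hetero-Diels-Alder loss of carbon dioxide from a 3,6-dihydro-2-pyranone to a diene.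

What should the height of the climb depend on? The forecaster reasoned that a strong carbon-oxygen single bond and a carbon-carbon single bond were both being cleaved, and it thought that this cost would set the height of the barrier. It reasoned that the furyl group and the ester group would end up conjugated with the forming diene, and it expected them to pull the barrier down relative to the bare ring. The forecaster guessed its figure for the barrier by weighing those two effects.

How far should each bond stretch at the transition state? The forecaster expected the two breaking bonds to stretch unequally. It reasoned that C3-O1 was polar and that O1 was already bonded to the carbonyl carbon bound for carbon dioxide. C3-O1 should therefore be the less stretched of the two. The forecaster judged C5-C4 to be the weaker partner, and it expected that bond to be the longer one at the transition state. The forecaster concluded that bond breaking would be advanced while the diene and the carbon dioxide would still be unfinished, and that the transition state would be central.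

Now let us turn to the calculation, and we start with the energies. What follows is electronic energy at ωB97M-V/def2-TZVP on geometries from B3LYP-D3(BJ)/def2-SVP in the gas phase wherever nothing else is named, with each barrier counted from the reactant at its lowest located minimum. Comparing the two ends, the step comes with a 2.8 kcal/mol reaction energy in electronic energy between the separate, relaxed molecules of the two sides at ωB97M-V/def2-TZVP//B3LYP-D3(BJ)/def2-SVP in the gas phase. How high is the transition state between them? Keeping the structures of the saddle point and of the minima on both sides as B3LYP-D3(BJ)/def2-SVP gave them, the barrier in electronic energy above the reactant at its lowest located minimum in the gas phase is 41.4 kcal/mol at B3LYP-D3(BJ)/def2-SVP, 40.0 kcal/mol at B3LYP-D3(BJ)/6-31G(d), 48.7 kcal/mol at ωB97X-D/def2-SVP, 43.9 kcal/mol at ωB97X-D/def2-TZVP and 44.9 kcal/mol at ωB97M-V/def2-TZVP. The blind forecast of 38.0 kcal/mol for the barrier in electronic energy above the reactant at its lowest located minimum at ωB97M-V/def2-TZVP//B3LYP-D3(BJ)/def2-SVP in the gas phase came out 6.9 kcal/mol too low.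

Now the geometry, and the carbon-carbon bond comes up for inspection: the path runs from C5-C4 at 1.52 Å at the reactant end of the path to C5-C4 at 1.72 Å at the transition state. The forecast of 2.25 Å for C5-C4 came out 0.53 Å too long. The carbon-oxygen bond runs from C3-O1 at 1.43 Å at the reactant end of the path to C3-O1 at 2.28 Å at the transition state. The forecast of 2.05 Å for C3-O1 came out 0.23 Å too short.

Lengths tell one side of this, and bond orders tell another. The bond orders are of Wiberg's kind, in the IAO basis and the charges are IAO charges, at B3LYP-D3(BJ)/def2-SVP. The two breaking bonds show a C5-C4 bond order of 0.66 at the transition state and a C3-O1 bond order of 0.23. The three bonds that gain order show a C5-C2 bond order of 1.23, a C6-C3 bond order of 1.55 and an O1-C4 bond order of 1.51. The double bond of the drawn ring stands at a C2-C6 bond order of 1.23. Along the path the bonds change in one stage, and along the path C5-C4 lags behind C3-O1. Bond by bond, C5-C4 stands at 31% of its change in bond order at the transition state, and C3-O1 stands at 76% of its change in bond order. The two breaking bonds have made 53% of their change in bond order on average. The blind forecast that the transition state would be central holds: the transition state is central.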